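What sits on the reacting atoms in `OC([C@H]1C[C@H]1C1(C[C:5](N)C1)C(O)=O)=O.[CH:7](=[CH2:8])C(=O)OC>>O(C)C([CH:7][CH2:8][C@:5]1(C[C@](C1)([C@H]1[C@H](C1)C(O)=O)C(=O)O)N)=O`? In the substrate, C5 is drawn as a carbon radical and carries an amino group. The substrate is built on a four-membered carbon ring. In the methyl acrylate, C7 bears the ester group and C8 is the methylene end of the alkene.

Which bonds have to change? C5-C8 forms, and C8-C7 turns into a single bond. In the product, the radical centre is C7. The drawing shows an attack of a carbon radical on an alkene that bears an acceptor group.

What may be anticipated before any number is known? The forecaster reasoned that the amino group would make the radical a good polar match for the alkene. It expected a small intrinsic barrier. The forecaster expected a strongly exothermic step because a carbon-carbon sigma bond would replace a pi bond. It reasoned that the transition state should therefore be early, with a long forming bond. The forecaster thought that contacts between the acid groups or the amino group and the ester might stabilise the bound partners. It judged that some of that contact would be lost at the saddle point, adding a penalty to the barrier.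

Those are only expectations, and the first thing to know is the geometry. The optimised transition state has a C5-C8 distance of 2.30 Å at the transition state. The forecast of 2.30 Å for C5-C8 turned out right to the printed digit. And the alkene bond, across the three structures? The calculation finds a C8-C7 distance of 1.32 Å at the reactant end of the path, C8-C7 measuring 1.36 Å at the transition state and C8-C7 measuring 1.48 Å at the product end. Beside these stands C5-C8 measuring 1.55 Å at the product end of the path.

How high is the barrier, and on what footing is it given? Here, the zero is the partners' complex, in gas-phase electronic energy. OrbMol v2 (a neural network potential) yielded both energies and geometries. The step comes out with a 3.4 kcal/mol barrier. The blind guess of 7.0 kcal/mol for the barrier lay 3.6 kcal/mol too high. Where does the step finish? The computation yields a -18.0 kcal/mol reaction energy, between the path's two minima. The start is one located arrangement of the partners, in one conformer, which need not be the lowest. The potential approximates ωB97M-V with def2-TZVPD.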